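`N[C:5]([C:7](=[O:6])[OH:9])=[C:3](N)N`

Notes to self on the hydroxyl shift. The ring in which the bonds change has four atoms at the saddle point: C3, C5, C7 and O9. Read the reaction as `N[C:5]([C:7](=[O:6])[OH:9])=[C:3](N)N>>N[C:5](=[C:7]=[O:6])[C:3](N)(N)[OH:9]`. In the reactant `N[C:5]([C:7](=[O:6])[OH:9])=[C:3](N)N` the hydroxyl oxygen O9 sits on the carboxyl carbon C7, C7 is bonded to C5, and C5 is double-bonded to C3, the carbon with two amino groups. In the product `N[C:5](=[C:7]=[O:6])[C:3](N)(N)[OH:9]` the hydroxyl group sits on C3, and C7 keeps only O6 and C5.

Bookkeeping from the drawings: C3-O9 forms. C7-O9 breaks. C5-C3 drops to a single bond. C7-C5 rises to a double bond. C7-O6 is drawn double on both sides, nothing to write for it. C3 ends with four single bonds: two amino groups, the hydroxyl group and C5. C7 ends with two double bonds, one on each side.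

Questions to keep open while reading on. How high is the climb to a saddle point that moves a hydroxyl group across a four-atom ring? How much does that height move when the same geometries are re-evaluated with another functional or another basis set? What does the product end of the path cost against the reactant end?

Convention, so I do not mix things up later: barriers are counted from the minimum at the reactant end of the path; unless something else is named they are given in electronic energy, in the gas phase, at B3LYP-D3(BJ)/def2-SVP. That is also the level at which the saddle point and the two minima beside it were optimised; every other level below is a single point on those structures.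

For the climb, the calculation gives a barrier of 60.2 kcal/mol in electronic energy above the minimum at the reactant end of the path at B3LYP-D3(BJ)/def2-SVP in the gas phase. For the product end it gives a reaction energy of 49.7 kcal/mol in electronic energy between the minima at the two ends of the path at B3LYP-D3(BJ)/def2-SVP in the gas phase.

Now the other levels, one functional after another. Take the dispersion correction off and keep functional and basis set: going from B3LYP-D3(BJ)/def2-SVP to B3LYP/def2-SVP//B3LYP-D3(BJ)/def2-SVP, in electronic energy in the gas phase, moves the barrier, counted from the minimum at the reactant end of the path, by 0.0 kcal/mol, which counts as about the same. The calculation puts a reaction energy of 50.0 kcal/mol in electronic energy between the minima at the two ends of the path at B3LYP/def2-SVP//B3LYP-D3(BJ)/def2-SVP in the gas phase beside it.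

Next functional, with the other basis set: going from B3LYP-D3(BJ)/def2-SVP to M06-2X/def2-TZVP//B3LYP-D3(BJ)/def2-SVP, in electronic energy in the gas phase, raises the barrier, counted from the minimum at the reactant end of the path, by 1.3 kcal/mol. From end to end the calculation gives a reaction energy of 44.9 kcal/mol in electronic energy between the minima at the two ends of the path at M06-2X/def2-TZVP//B3LYP-D3(BJ)/def2-SVP in the gas phase.

Third functional, same basis set as the one just used: going from B3LYP-D3(BJ)/def2-SVP to ωB97M-V/def2-TZVP//B3LYP-D3(BJ)/def2-SVP, in electronic energy in the gas phase, lowers the barrier, counted from the minimum at the reactant end of the path, by 2.4 kcal/mol. From end to end the calculation gives a reaction energy of 44.4 kcal/mol in electronic energy between the minima at the two ends of the path at ωB97M-V/def2-TZVP//B3LYP-D3(BJ)/def2-SVP in the gas phase.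

All four barriers in one line for quick look-up: the calculation finds that on the geometries optimised at B3LYP-D3(BJ)/def2-SVP, the saddle point's and those of the minima on both sides, the barrier in electronic energy above the minimum at the reactant end of the path in the gas phase comes to 60.2 kcal/mol at B3LYP/def2-SVP, 61.5 kcal/mol at M06-2X/def2-TZVP, 57.8 kcal/mol at ωB97M-V/def2-TZVP and 60.2 kcal/mol at B3LYP-D3(BJ)/def2-SVP.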